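In `C[N+:5](C)([CH2:3][CH3:2])[CH-:6]c1ccoc1>>[CH2:2]=[CH2:3].C[N:5](C)[CH2:6]c1ccoc1`, H2-C6 forms, while H2-C2 and C3-N5 break. As drawn, from left to right, this step is an alpha',beta elimination of a free ammonium ylide over five centres, the ylide carbon taking the beta hydrogen, giving an alkene and a tertiary amine.

What is the reactant, `[CH3:2][CH2:3][N+:5](C)(C)[CH-:6]c1ccoc1`? It is a neutral molecule with two opposite formal charges on neighbouring atoms. N5 is positive and carries two methyl groups, C6 and an ethyl group bonded through C3. C6 is negative and carries one hydrogen and a furan ring, joined through a ring carbon that is not bonded to the oxygen.

What sits at the two carbons of the ethyl group? C3 bears two hydrogens. C2 is a methyl carbon and bears H2 beside two other hydrogens.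

Where does H2 end up? H2 passes from C2 to C6, and C6 then holds two hydrogens.

What becomes of the ethyl group? It loses its bond to N5 and its hydrogen H2, C2-C3 rises to a double bond, and the two carbons leave as ethene, `C=C`.

What is left at N5? In `C[N:5](C)[CH2:6]c1ccoc1`, N5 bears no formal charge, and C6 is a methylene group that links N5 to the furan ring.

Nothing was optimised in a solvent model: the gas-phase geometries are kept, and the energy in such a model is computed on them as they are; all barriers rest on electronic energies from B3LYP-D3(BJ)/def2-SVP; the zero of every barrier is the reactant at its lowest located minimum. From the gas phase to a conductor-like polarizable continuum model of acetonitrile this step's barrier goes from 7.4 kcal/mol to 14.1 kcal/mol: the change of medium shifts the barrier by +6.7 kcal/mol. In the class as counted, 35 steps, this change of medium moves the barrier by +6.3 kcal/mol in the median; +4.5 kcal/mol to +7.9 kcal/mol covers eight of ten steps; this step, itself counted, lies within that span. If a further step of this class is in question, the estimate of the barrier in the conductor-like model of acetonitrile is the value in the gas phase plus 6.3 kcal/mol; that estimate has a margin of 1.8 kcal/mol, the span's greatest distance from the median; no error of a continuum model is in that margin, only the spread of the shift. Taking this step as the case, 7.4 kcal/mol plus 6.3 kcal/mol is 13.7 kcal/mol; the calculation in the conductor-like model of acetonitrile gives 14.1 kcal/mol; the gap, 0.4 kcal/mol, lies inside the margin; the barrier in the gas phase, left as it is, lies 6.7 kcal/mol from the value computed in the conductor-like model of acetonitrile. This step's gas-phase barrier is better taken from ωB97M-V/def2-TZVP, which on the same geometries gives 18.2 kcal/mol.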